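The bonds to make and break, read off `C[CH:2](C)/[N+:1](=C/O)[O-:5]>>C[CH:2](C)[O:5]/[N:1]=C\O`, are C2-O5, to make, and C2-N1, to break. This step is classed by the bonds that change in it: a carbon-oxygen bond forms and a carbon-nitrogen bond breaks; the other members are steps that start from one molecule, taken from a public data set and computed anew, that share this pattern. For the class it counts which bonds change and which of them share an atom, nothing else in the molecule; no member has more than 10 non-hydrogen atoms. The reactant is a nitrone, written with a formal plus on N1 and a formal minus on O5. N1 carries three bonds: a single bond to O5, a single bond to C2, and a double bond to an unlabelled carbon. That carbon bears a hydroxyl group and one hydrogen. C2 is the central carbon of an isopropyl group: it holds two methyl groups and one hydrogen, and its fourth bond goes to N1. O5 is a terminal oxygen, bonded to N1 alone and carrying no hydrogen. C2 is the atom shared by the two bonds that change, and their other ends, N1 and O5, are bonded to each other in the reactant. Reactant and product are isomers. In the product C2-O5 is the new bond: the isopropyl group sits on O5, which now bears C2 and N1, while N1 bears O5 and its double bond. No formal charge remains anywhere in the product. Barriers from the minimum at the reactant end of the path, in electronic energy, in the gas phase, on geometries optimised at B3LYP-D3(BJ)/def2-SVP. Between M06-2X/def2-TZVP and ωB97M-V/def2-TZVP this step's barrier moves by -3.2 kcal/mol: from 68.0 kcal/mol to 64.8 kcal/mol. The class's own record, 145 steps computed alike: a median move of -2.1 kcal/mol, eight of ten from -3.2 kcal/mol to +0.1 kcal/mol: this step lies at the lower edge of that span. A median move of -2.1 kcal/mol is less than the scatter around it: the allowance counts for more than the median; what carries over to a next step computed alike is the barrier at M06-2X/def2-TZVP plus the class's median, with an allowance of 2.2 kcal/mol, as an estimate of the barrier at ωB97M-V/def2-TZVP: the sum lay that near in eight of ten or more of the steps counted. With nothing added this step's barrier at M06-2X/def2-TZVP lies 3.2 kcal/mol from the one at ωB97M-V/def2-TZVP; the class's median brings it to 65.9 kcal/mol, which is 1.1 kcal/mol off: within the allowance. This step belongs to the 145 steps counted.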